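`C[C:2]#[N+:3][S-:4].C[C:9](C)=[CH:8]CC#N>>C[C:2]1=[N:3][S:4][C@H:8](CC#N)[C:9]1(C)C`

`C[C:2]#[N+:3][S-:4].COC(=O)O[CH:8]=[C:9](C)C>>COC(=O)O[C@@H:8]1[S:4][N:3]=[C:2](C)[C:9]1(C)C`

One class holds both reactions shown: taken from left to right as drawn, either one is a 1,3-dipolar cycloaddition of a nitrile sulfide to an alkene.

One change separates the two structures: the group on C8, which is cyanomethyl in the cyanomethyl member and methoxycarbonyloxy in the methoxycarbonyloxy member. The left-hand side of each holds two molecules: the same nitrile sulfide, with the chain C2, N3, S4, and an alkene whose double bond joins C8 to C9, with two methyl groups on C9. The right-hand side of each is one molecule with a five-membered ring. That ring runs C2, N3, S4, C8, C9 and closes back to C2. For both members, C2-C9 forms and S4-C8 forms. C9-C8 drops to a single bond, and C2-N3, triple on the left, is double on the right. No bond is gone outright. The changed group stands on C8 on both sides, directly on an atom whose bonds change: an alkene carbon on the left, a ring carbon bonded to S4 and C9 on the right. In the cyanomethyl member a methylene carbon joins C8, with the cyano group one atom beyond. In the methoxycarbonyloxy member an oxygen joins C8, with the carbonyl carbon one atom beyond.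

Either member's reaction energy is a difference between the separate, relaxed molecules of the two sides: right-hand side less left-hand side; only the level changes; the reaction energies stay electronic and in the gas phase; the structures of reactants and products were optimised once, at B3LYP-D3(BJ)/def2-SVP, and both levels use them; two reaction energies within 1.0 kcal/mol of each other are too close to call; otherwise the more negative one is named as the lower.

At B3LYP/def2-SVP the reaction energy of the cyanomethyl member is -29.1 kcal/mol and that of the methoxycarbonyloxy member -30.4 kcal/mol; the difference comes to 1.3 kcal/mol, and the lower value belongs to the methoxycarbonyloxy member.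

The cyanomethyl member's reaction energy at B3LYP-D3(BJ)/def2-SVP amounts to -41.7 kcal/mol, the methoxycarbonyloxy member's to -41.2 kcal/mol: a difference of 0.5 kcal/mol, too close to call.

The difference, the methoxycarbonyloxy member's reaction energy less the cyanomethyl member's, is itself a reaction energy: that of a formal exchange, the methoxycarbonyloxy member's reaction run forwards and the cyanomethyl member's run backwards.

Between B3LYP/def2-SVP and B3LYP-D3(BJ)/def2-SVP the shifts in reaction energy are -12.6 kcal/mol for the cyanomethyl member, -10.8 kcal/mol for the methoxycarbonyloxy member: the difference goes from -1.3 kcal/mol to +0.5 kcal/mol, a change of 1.8 kcal/mol.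

From 621 reactions of this class 1,131 pairs were formed and counted: a pair's difference changes by a median of 0.9 kcal/mol, against 10.1 kcal/mol for a reaction energy alone, both as sizes; in eight pairs out of ten the change is 1.9 kcal/mol or less; a lower member is named at B3LYP/def2-SVP in 879 pairs; at B3LYP-D3(BJ)/def2-SVP that member stays lower in 792, gives way in 6, and the call is too close in 81; that count includes this pair.

If the pair is a new one of this class, the difference at B3LYP/def2-SVP serves as the estimate at B3LYP-D3(BJ)/def2-SVP, to within 1.9 kcal/mol eight times out of ten; in 792 of the 879 ranked pairs the lower member stays the same; one reaction energy alone shifts by 10.1 kcal/mol in the median, at least double the 0.9 kcal/mol of a difference; whether either level is right in itself, these counts do not say.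

In this pair the difference changes by 1.8 kcal/mol, within the rule's 1.9 kcal/mol; the methoxycarbonyloxy member lies lower at B3LYP/def2-SVP, while at B3LYP-D3(BJ)/def2-SVP no lower member can be named.

How often such an estimate holds was counted on some computed cases of the class; for further cases it may hold less often.

The reaction energies are better taken from ωB97M-V/def2-TZVP, which on the same geometries gives -49.2 kcal/mol for the cyanomethyl member and -50.2 kcal/mol for the methoxycarbonyloxy member.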